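Two bonds have to form and one has to break in `Fc1c(F)c(F)c(C[C:4]#[CH:6])c(F)c1F.C[B:3](C)[Cl:8]>>C[B:3](C)/[CH:6]=[C:4](/Cc1c(F)c(F)c(F)c(F)c1F)[Cl:8]`: C6-B3 forms, C4-Cl8 forms, and B3-Cl8 breaks. The step drawn here, read from left to right, is a haloboration of an alkyne, boron and the halogen adding to one side over four centres. Read off the drawing, C6 is the terminal carbon of the triple bond and carries a hydrogen, C4 carries the methylene group that links to the ring of six carbons with its five fluorines, and B3 keeps its two methyl groups. C6-C4 is drawn triple on the left and double on the right.

What has to be known about this step? To begin with, where its structures come from: the saddle point and the minima on both sides were optimised at B3LYP-D3(BJ)/def2-SVP, and every other level here is a single point on those geometries. Two questions stay open. How high is the barrier at the geometry's own level? And how far does that number depend on the level at which the energy is taken?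

Here the level is B3LYP-D3(BJ)/def2-SVP in the gas phase, energies are told in electronic energy and a barrier is measured from the separated molecules, save where something else is named. For the climb to the saddle point, the calculation gives a barrier of 11.1 kcal/mol above the separated molecules, in electronic energy at B3LYP-D3(BJ)/def2-SVP in the gas phase. Between the two sides it finds a -18.3 kcal/mol reaction energy between the separate, relaxed molecules of the two sides, in electronic energy at B3LYP-D3(BJ)/def2-SVP in the gas phase.

A sceptic changes one thing at a time, and the basis set comes next. This single point yields a barrier of 15.0 kcal/mol above the separated molecules, in electronic energy at B3LYP-D3(BJ)/def2-TZVP//B3LYP-D3(BJ)/def2-SVP in the gas phase. How large is the shift? From B3LYP-D3(BJ)/def2-SVP to B3LYP-D3(BJ)/def2-TZVP//B3LYP-D3(BJ)/def2-SVP the barrier, counted from the separated molecules, rises by 3.9 kcal/mol; both barriers are in electronic energy in the gas phase. What of the two sides? Here they stand at a -14.5 kcal/mol reaction energy between the separate, relaxed molecules of the two sides, in electronic energy at B3LYP-D3(BJ)/def2-TZVP//B3LYP-D3(BJ)/def2-SVP in the gas phase.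

Now another functional takes over on that basis set. Next comes a barrier of 11.6 kcal/mol above the separated molecules, in electronic energy at PBE0-D3(BJ)/def2-TZVP//B3LYP-D3(BJ)/def2-SVP in the gas phase. Does this shift the number? From B3LYP-D3(BJ)/def2-SVP to PBE0-D3(BJ)/def2-TZVP//B3LYP-D3(BJ)/def2-SVP the barrier, counted from the separated molecules, moves by 0.5 kcal/mol: the two values count as about the same; both barriers are in electronic energy in the gas phase. For the two sides there is a -18.7 kcal/mol reaction energy between the separate, relaxed molecules of the two sides, in electronic energy at PBE0-D3(BJ)/def2-TZVP//B3LYP-D3(BJ)/def2-SVP in the gas phase.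

One level remains to be asked. It brings a barrier of 18.8 kcal/mol above the separated molecules, in electronic energy at B3LYP/6-31G(d)//B3LYP-D3(BJ)/def2-SVP in the gas phase. And the shift? From B3LYP-D3(BJ)/def2-SVP to B3LYP/6-31G(d)//B3LYP-D3(BJ)/def2-SVP the barrier, counted from the separated molecules, rises by 7.7 kcal/mol; both barriers are in electronic energy in the gas phase. The two sides close the account with a -12.0 kcal/mol reaction energy between the separate, relaxed molecules of the two sides, in electronic energy at B3LYP/6-31G(d)//B3LYP-D3(BJ)/def2-SVP in the gas phase.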